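Note to self, the groups at the reacting atoms as drawn in `[CH:8]#[N+:6][O-:1].C1CC[C:7](=[S:2])CC1>>C1CC[C:7]2(CC1)[O:1][N:6]=[CH:8][S:2]2`: C8 bears one hydrogen beside its bond to N6, while C7 stands in a carbon ring with a methylene group on either side. As drawn, from left to right, this step is a 1,3-dipolar cycloaddition of a nitrile oxide to a thiocarbonyl group. The left side has two molecules. `[CH:8]#[N+:6][O-:1]` is the nitrile oxide, a three-atom chain C8, N6, O1, with a triple bond C8-N6, a formal plus charge on N6 and a formal minus charge on O1. `[S:2]=[C:7]1CCCCC1` is cyclohexanethione, whose thiocarbonyl group is C7 double-bonded to S2. The right side has one molecule, `[CH:8]1=[N:6][O:1][C:7]2(CCCCC2)[S:2]1`, which carries no formal charges. It is a spiro compound: C7 belongs to the six-membered carbon ring and to a five-membered ring of C7, O1, N6, C8 and S2. Two bonds form. C8-S2 joins the carbon of the nitrile oxide to the sulfur, and O1-C7 joins its oxygen to the thiocarbonyl carbon. C8-N6 drops to a double bond, and S2-C7 drops to a single bond. On the right, C7 has four single bonds, to S2, O1 and its two ring methylene groups. Both levels are run on one set of geometries, from B3LYP-D3(BJ)/def2-SVP; reaction energies are differences between the separate, relaxed molecules of the two sides; all energies are electronic energies in the gas phase. This step's reaction energy is -46.2 kcal/mol at M06-2X/def2-TZVP and -48.4 kcal/mol at ωB97M-V/def2-TZVP; that is a shift of -2.2 kcal/mol. Among the 71 steps counted for this class, the shift has a median of -3.2 kcal/mol, eight of ten from -4.5 kcal/mol to -2.2 kcal/mol; this step is among those counted and lies at the upper end of that span. As to a further step of the class, the reaction energy at ωB97M-V/def2-TZVP is estimated as the one at M06-2X/def2-TZVP less 3.2 kcal/mol, allowing 1.3 kcal/mol, as far as that span reaches from the median; the margin is on the shift between the two levels alone, not on how accurate either level is. This step by the rule: -46.2 kcal/mol less 3.2 kcal/mol comes to -49.4 kcal/mol; at ωB97M-V/def2-TZVP the calculation gives -48.4 kcal/mol; 1.0 kcal/mol apart, inside the margin.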